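Look at the drawing, `CC(C)(C)[S@:4](=O)[O:9][CH2:8][CH:2]=[C:6](C)C>>CC(C)(C)[S@@:4](=O)([C:6](C)(C)[CH:2]=[CH2:8])=[O:9]`, and start with the bonds: C6-S4 forms and C8-O9 breaks. The step drawn here, read from left to right, is a [2,3] rearrangement of an allyl sulfinate to an allyl sulfone. What else changes in the drawing? C2-C8 rises to a double bond, C6-C2 drops to a single bond, and O9-S4 gains double-bond character. And what sits on these atoms? S4 carries a tert-butyl group and a second oxygen, C6 carries two methyl groups, and C8 is a methylene end.

That leaves you with some open questions. Do the two bonds change in a single passage, or does an intermediate stand between them? Which of them moves first? How does the charge on O9 respond as C8-O9 opens? And how high is the climb?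

Start with the shape of the path. The path has a single stage. At the transition state, S4, O9, C8, C2 and C6 form a ring of five atoms. How long are the two bonds there? The optimised saddle point shows 2.67 Å for C6-S4 and 2.16 Å for C8-O9 at the transition state. You can set these beside a C8-O9 distance of 1.44 Å at the reactant end of the path and a C6-S4 distance of 1.91 Å at the product end of the path.

How far has each bond come? For this you need a convention: the bond orders are of Wiberg's kind, in the IAO basis and the charges are IAO charges, at B3LYP-D3(BJ)/def2-SVP. C6-S4 stands at 22% of its change in bond order at the transition state, and C8-O9 stands at 68% of its change in bond order. Along the path C8-O9 changes before C6-S4. What moves in the saddle point's mode? It has a single imaginary frequency of 233i cm-1, and of the stretching of the two forming and breaking bonds in the imaginary mode, C8-O9 makes up 91%. Where does the saddle point lie between the two ends? The two forming and breaking bonds have made 45% of their change in bond order on average at the transition state, and the saddle point is central.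

Now the charge. O9 carries -0.57 e on O9 at the reactant end of the path, then -0.78 e on O9 at the transition state.

So how high is the climb? The level here is ωB97M-V/def2-TZVP//B3LYP-D3(BJ)/def2-SVP in the gas phase and the kind of energy electronic energy, save where another is named; a barrier is measured from the minimum at the reactant end of the path. The calculation arrives at a 33.8 kcal/mol barrier at ωB97M-V/def2-TZVP//B3LYP-D3(BJ)/def2-SVP in the gas phase, in electronic energy, above the minimum at the reactant end of the path. And where does the step end? The sulfone product closes the path with a -4.0 kcal/mol reaction energy at ωB97M-V/def2-TZVP//B3LYP-D3(BJ)/def2-SVP in the gas phase, in electronic energy, between the minima at the two ends of the path.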